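What has to be made and broken in `CC(=O)O/[CH:5]=[CH:1]\[CH:2]=[CH2:8].c1coc([CH:3]=[O:6])n1>>CC(=O)O[C@@H:5]1[CH:1]=[CH:2][CH2:8][O:6][C@H:3]1c1ncco1`? C5-C3 forms and C8-O6 forms, and these join C5, C1, C2, C8, O6 and C3 into the ring of the product. In the same step C3-O6 drops to a single bond, C5-C1 drops to a single bond and C2-C8 drops to a single bond, while C1-C2 rises to a double bond. As drawn, from left to right, this step is a hetero-Diels-Alder reaction of a diene with a heterodienophile.

What structures stand behind the energies? The saddle point and the minima on both sides were optimised at B3LYP-D3(BJ)/def2-SVP, and each other level named here is a single point on those same structures. At the saddle point the reacting atoms form a ring of six atoms, and the transition state is endo.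

A sceptic now has two questions. How high is the barrier, and how far does that number depend on the level of theory? What follows is electronic energy at B3LYP-D3(BJ)/def2-SVP in the gas phase, with each barrier counted from the separated molecules, wherever nothing else is named. The calculation finds a 21.4 kcal/mol barrier at B3LYP-D3(BJ)/def2-SVP in the gas phase, in electronic energy, above the separated molecules.

What does a change of basis set alone bring? That single point yields a 26.1 kcal/mol barrier at B3LYP-D3(BJ)/def2-TZVP//B3LYP-D3(BJ)/def2-SVP in the gas phase, in electronic energy, above the separated molecules. And a change of functional, with the basis set kept? Here the structures receive a 19.1 kcal/mol barrier at PBE0-D3(BJ)/def2-SVP//B3LYP-D3(BJ)/def2-SVP in the gas phase, in electronic energy, above the separated molecules. Two remaining levels differ in functional and in basis set at once. One of them assigns a 22.4 kcal/mol barrier at M06-2X/6-31G(d)//B3LYP-D3(BJ)/def2-SVP in the gas phase, in electronic energy, above the separated molecules. The other assigns a 27.4 kcal/mol barrier at ωB97X-D/6-311+G(d,p)//B3LYP-D3(BJ)/def2-SVP in the gas phase, in electronic energy, above the separated molecules.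

The same doubt applies at the far end of the path: where does the product lie relative to the separate reactants? The geometry's own level has a reaction energy of -24.3 kcal/mol at B3LYP-D3(BJ)/def2-SVP in the gas phase, in electronic energy, between the separate, relaxed molecules of the two sides. The change of basis set brings a reaction energy of -17.4 kcal/mol at B3LYP-D3(BJ)/def2-TZVP//B3LYP-D3(BJ)/def2-SVP in the gas phase, in electronic energy, between the separate, relaxed molecules of the two sides. The change of functional brings a reaction energy of -32.3 kcal/mol at PBE0-D3(BJ)/def2-SVP//B3LYP-D3(BJ)/def2-SVP in the gas phase, in electronic energy, between the separate, relaxed molecules of the two sides. The two remaining levels have a reaction energy of -32.2 kcal/mol at M06-2X/6-31G(d)//B3LYP-D3(BJ)/def2-SVP in the gas phase, in electronic energy, between the separate, relaxed molecules of the two sides and a reaction energy of -25.8 kcal/mol at ωB97X-D/6-311+G(d,p)//B3LYP-D3(BJ)/def2-SVP in the gas phase, in electronic energy, between the separate, relaxed molecules of the two sides.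

How big is each difference in the barrier, then, once it is stated against one reference? Take the change of basis set again: with B3LYP-D3(BJ)/def2-SVP as the reference, B3LYP-D3(BJ)/def2-TZVP//B3LYP-D3(BJ)/def2-SVP gives a barrier, counted from the separated molecules, that is 4.7 kcal/mol higher, in electronic energy in the gas phase. Next comes the change of functional: with B3LYP-D3(BJ)/def2-SVP as the reference, PBE0-D3(BJ)/def2-SVP//B3LYP-D3(BJ)/def2-SVP gives a barrier, counted from the separated molecules, that is 2.3 kcal/mol lower, in electronic energy in the gas phase. One more difference remains to be stated: with B3LYP-D3(BJ)/def2-SVP as the reference, ωB97X-D/6-311+G(d,p)//B3LYP-D3(BJ)/def2-SVP gives a barrier, counted from the separated molecules, that is 6.0 kcal/mol higher, in electronic energy in the gas phase.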